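On the labelled drawing `CC(=O)N/[CH:3]=[CH:9]/[CH:2]=[CH:8]/COC[CH:6]=[CH2:5]>>CC(=O)N[C@@H:3]1[CH2:5][C@H:6]2COC[C@@H:8]2[CH:2]=[CH:9]1` the amide nitrogen sits right on C3, at one end of the run of four carbons C3, C9, C2 and C8 with its two double bonds. The other end of that run, C8, carries the tether: a methylene group, the ether oxygen, a second methylene group. The tether ends at C6, whose double bond runs out to the terminal carbon C5. C5 bears hydrogens and nothing else, and so do C2 and C9 apart from their carbon neighbours.

As drawn, from left to right, this step is an intramolecular Diels-Alder reaction.

Two bonds form, C8-C6 and C3-C5. C6-C5, C9-C3 and C8-C2 each drop to a single bond, and C2-C9 rises to a double bond. The drawn product has a six-membered carbon ring carrying the amide nitrogen, fused to a five-membered ring holding the ether oxygen. The tether stays whole, and its oxygen and two methylene groups end up in that second ring. At the saddle point the ring fusion is trans.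

As a chemist planning this ring closure, I want one thing from the calculation: a barrier. The saddle point and the minima on both sides were optimised at B3LYP-D3(BJ)/def2-SVP, and every other level is a single point on those geometries. The setting, unless another is named: electronic energy, B3LYP-D3(BJ)/def2-SVP, the gas phase, with a barrier measured from the minimum at the reactant end of the path.

How far does the barrier shift on leaving the level of the geometry, and in which direction? How high is it at each level?

Take the shifts one level at a time, beginning with the change of basis set alone. From B3LYP-D3(BJ)/def2-SVP to B3LYP-D3(BJ)/def2-TZVP//B3LYP-D3(BJ)/def2-SVP the barrier, counted from the minimum at the reactant end of the path, rises by 1.7 kcal/mol; both barriers are in electronic energy in the gas phase. Now a change of functional and of basis set at once: from B3LYP-D3(BJ)/def2-SVP to M06-2X/6-31G(d)//B3LYP-D3(BJ)/def2-SVP the barrier, counted from the minimum at the reactant end of the path, rises by 1.8 kcal/mol; both barriers are in electronic energy in the gas phase. The third level on the list is another such change, and from B3LYP-D3(BJ)/def2-SVP to ωB97X-D/def2-TZVP//B3LYP-D3(BJ)/def2-SVP the barrier, counted from the minimum at the reactant end of the path, rises by 5.0 kcal/mol; both barriers are in electronic energy in the gas phase.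

Now the barriers themselves, level by level in that same order: keeping the structures of the saddle point and of the minima on both sides as B3LYP-D3(BJ)/def2-SVP gave them, the barrier in electronic energy above the minimum at the reactant end of the path in the gas phase is 18.0 kcal/mol at B3LYP-D3(BJ)/def2-SVP, 19.7 kcal/mol at B3LYP-D3(BJ)/def2-TZVP, 19.8 kcal/mol at M06-2X/6-31G(d) and 23.0 kcal/mol at ωB97X-D/def2-TZVP.

What separates substrate and product at the two ends of the path? For the closure of both rings the calculation has a -31.3 kcal/mol reaction energy at B3LYP-D3(BJ)/def2-SVP in the gas phase, in electronic energy, between the minima at the two ends of the path. Taking the levels in the same order, next comes a -27.3 kcal/mol reaction energy at B3LYP-D3(BJ)/def2-TZVP//B3LYP-D3(BJ)/def2-SVP in the gas phase, in electronic energy, between the minima at the two ends of the path. The third entry is a -37.8 kcal/mol reaction energy at M06-2X/6-31G(d)//B3LYP-D3(BJ)/def2-SVP in the gas phase, in electronic energy, between the minima at the two ends of the path. The closing entry is a -36.1 kcal/mol reaction energy at ωB97X-D/def2-TZVP//B3LYP-D3(BJ)/def2-SVP in the gas phase, in electronic energy, between the minima at the two ends of the path.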